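`c1ccc([C:9]([CH:1]=[C:8]=[O:2])=[O:7])cc1.COC[CH:4]=[O:10]>>COC[C@H:4]1[O:7][C:9](c2ccccc2)=[CH:1][C:8](=[O:2])[O:10]1`

`c1ccc([C:9]([CH:1]=[C:8]=[O:2])=[O:7])cc1.[CH2:4]=[O:10]>>c1ccc([C:9]2=[CH:1][C:8](=[O:2])[O:10][CH2:4][O:7]2)cc1`

The pair shown is made of two reactions of a single class: from left to right as drawn, a [4+2] cycloaddition of an alpha-oxoketene with a carbonyl compound to a 1,3-dioxin-4-one each time.

The single change between the two reactions is one group: the methoxymethyl member carries a methoxymethyl group where the hydrogen member carries a hydrogen atom. The left-hand side of each reaction holds two molecules. One is common to both members: a chain in which C9 bears the phenyl ring and is double-bonded to O7, C1 is joined to C9 by a single bond and double-bonded to C8, and C8 is double-bonded to O2. The other is a carbonyl compound with C4 double-bonded to O10: an aldehyde in the methoxymethyl member, formaldehyde in the hydrogen member. The right-hand side of each reaction holds one molecule, a ring of six atoms: C4, O7, C9, C1, C8 and O10. It has two bonds that the left-hand side lacks, O7-C4 and C8-O10. No bond is gone entirely: C4-O10, O7-C9 and C1-C8 each drop to a single bond, and C9-C1 rises to a double bond. The changed group stands directly on C4 on both sides of the reaction, and so on an atom whose bonds change. On the right-hand side, C4 is a stereocentre in the methoxymethyl member and a methylene carbon in the hydrogen member.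

Right-hand side less left-hand side, taken between the separate, relaxed molecules of the two sides: that is either member's reaction energy; which member has the lower, that is the more negative, reaction energy is said only for differences above 1.0 kcal/mol; only the medium changes; the reaction energies stay electronic and at B3LYP-D3(BJ)/def2-SVP; the four numbers rest on the structures optimised in the gas phase. The reaction energies in the gas phase are -35.2 kcal/mol (the methoxymethyl member) and -36.9 kcal/mol (the hydrogen member), so that the hydrogen member lies 1.7 kcal/mol lower. In a conductor-like polarizable continuum model of toluene the methoxymethyl member shows a reaction energy of -33.7 kcal/mol, the hydrogen member one of -36.4 kcal/mol, so that the hydrogen member lies 2.7 kcal/mol lower. Subtracting the methoxymethyl member's reaction energy from the hydrogen member's gives the energy of a formal exchange: the hydrogen member's reaction forwards, the methoxymethyl member's backwards. The methoxymethyl member's reaction energy shifts by +1.5 kcal/mol between the gas phase and the conductor-like model of toluene; the hydrogen member's shifts by +0.5 kcal/mol; the difference reads -1.7 kcal/mol in the gas phase and -2.7 kcal/mol in the conductor-like model of toluene and so changes by 1.0 kcal/mol. For 824 pairs from 468 reactions of the class, the median sizes are 0.9 kcal/mol for the shift of a reaction energy and 0.3 kcal/mol for the change of a difference; in eight pairs out of ten the change stays at 0.6 kcal/mol or less; ranking is possible in the gas phase for 551 pairs: in the conductor-like model of toluene the ranking comes out the same in 524, opposite in none, too close to call in 27; that count includes this pair. If the pair is a new one of this class, estimate the difference in the conductor-like model of toluene by the one in the gas phase; eight times out of ten the two lie within 0.6 kcal/mol; of the 551 ranked pairs the ranking survives in 524; the 0.3 kcal/mol of a difference compares with 0.9 kcal/mol for a reaction energy on its own: at least double; agreement between the two settings is counted; the accuracy of the continuum model is a separate matter. In this pair the difference changes by 1.0 kcal/mol, outside the rule's 0.6 kcal/mol; in the gas phase as in the conductor-like model of toluene, the lower reaction energy belongs to the hydrogen member.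

How often such an estimate holds was counted on some computed cases of the class; for further cases it may hold less often.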